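Take the step as drawn, `C1CC[C:6]([CH-:5][N+:4]#[C:2]C2CC2)=[C:1]([CH3:10])C1>>C1CC/[C:6](=[CH:5]/[N:4]=[CH:2]/C2CC2)[C:1](=[CH2:10])C1`: the bond to break is H10-C10 and the bond to form is H10-C2. As drawn, from left to right, this step is a [1,6] shift of hydrogen from a methyl group, cis to the dipole on the far carbon of the vinyl group, to the nitrile carbon of a C-vinyl nitrile ylide, giving a 2-azatriene.

The reactant is built on a six-membered carbon ring. Two neighbouring ring atoms, C1 and C6, share the ring double bond. C1 carries the methyl carbon C10, and H10 is one of the three hydrogens on C10. C6 carries C5, which has the formal negative charge. C5 is joined to N4, which has the formal positive charge and a triple bond to C2, and C2 carries a cyclopropyl group. So the hydrogen has to travel from one end of the chain C10, C1, C6, C5, N4, C2 to the other. The rest of the chain has to rearrange too: C10-C1 rises to a double bond, C6-C5 rises to a double bond, C1-C6 drops to a single bond, and N4-C2 drops to a double bond.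

Where does H10 sit at the saddle point, and how far has each of its two bonds changed? What charge does it carry on the way?

The saddle point has H10-C2 at 1.39 Å and H10-C10 at 1.32 Å at the transition state. For scale, the calculation has an H10-C10 distance of 1.11 Å at the reactant end of the path and an H10-C2 distance of 1.10 Å at the product end of the path. Bond orders are Wiberg bond orders in the IAO basis and charges are IAO charges, at B3LYP-D3(BJ)/def2-SVP. The two bonds to H10 stand at H10-C2 with a bond order of 0.42 at the transition state and H10-C10 with a bond order of 0.51. H10-C2 has made 45% of its change in bond order, and H10-C10 has made 46% of its change in bond order. At the transition state, H10-C10 and H10-C2 are about equally far along. Along the carbon chain, the same structure has C10-C1 with a bond order of 1.25 at the transition state, C6-C5 with a bond order of 1.28 and C1-C6 with a bond order of 1.49. The saddle point is central, and the path runs in one stage.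

Now the charges. The migrating hydrogen has 0.13 e on H10 at the reactant end of the path and 0.13 e on H10 at the transition state. The carbon giving it up shows -0.39 e on C10 at the reactant end of the path and -0.36 e on C10 at the transition state. The carbon receiving it shows -0.05 e on C2 at the reactant end of the path and 0.02 e on C2 at the transition state.

How high is the climb, then? Energies are given in free energy (harmonic, 1 atm) at PBE0-D3(BJ)/def2-TZVP//B3LYP-D3(BJ)/def2-SVP in the gas phase and a barrier is counted from the minimum at the reactant end of the path, unless something else is named. For this step the calculation gives a 9.7 kcal/mol barrier at PBE0-D3(BJ)/def2-TZVP//B3LYP-D3(BJ)/def2-SVP in the gas phase, in free energy (harmonic, 1 atm), above the minimum at the reactant end of the path.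

Where does it end? The path arrives at `C=C1CCCC/C1=C/N=C/C1CC1`, with a -14.1 kcal/mol reaction energy at PBE0-D3(BJ)/def2-TZVP//B3LYP-D3(BJ)/def2-SVP in the gas phase, in free energy (harmonic, 1 atm), between the minima at the two ends of the path.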